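Bonds to account for in `C/C(OC(C)(C)C)=[C:4]1/[CH2:1][C:6](=O)[O:2]1>>CC(OC(C)(C)C)=[C:4]=[O:2].O=[C:6]=[CH2:1]`: C1-C4 and C6-O2 break, and no new bond forms between atoms that start apart. The reactant is a cyclic ester whose four-membered ring runs C4, C1, C6, O2 and back to C4. Going round it once: C1 is a plain methylene with two hydrogens and no other group. C6 is the ester carbonyl carbon, with its own exocyclic oxygen. O2 is the ring oxygen, and it sits between C6 and C4. C4 has no hydrogen and carries an exocyclic double bond to an outer carbon. That outer carbon bears a methyl group and a tert-butoxy group, which puts the ether oxygen one atom away from C4. Note to self: the ring comes apart into two separate molecules, both ketenes. C1-C6 rises to a double bond, and C6 becomes the central carbon of the parent ketene, with C1 as its methylene end. O2-C4 rises to a double bond, and C4 becomes the central carbon of the second, substituted ketene.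
As drawn, this reaction is a [2+2] cycloreversion of a 4-alkylidene beta-lactone to two ketenes; a card (the numbers of one class's reactions, counted together) of that class is counted over 54 such reactions that we have computed ourselves; they all start from a beta-lactone with no group at position 3 and an exocyclic double bond at position 4 whose outer carbon bears either one group or methyl and a second group, a 4-isopropylidene beta-lactone with one group at position 3, or a 4-methylene beta-lactone with methyl and a second group at position 3. Energies are electronic energies at ωB97M-V/def2-TZVP//B3LYP-D3(BJ)/def2-SVP in the gas phase; a barrier counts from the minimum at the reactant end of the path. 49.7 kcal/mol is the card's median barrier, and 45.1 kcal/mol to 54.1 kcal/mol holds eight of ten of its barriers. Estimating each member by the median of all the others gives a mean absolute error of 2.6 kcal/mol, and 52% of the members come out within two kcal/mol. For this reaction the estimate, the median of the other members, is 49.6 kcal/mol. The barrier that the calculation finds for this reaction is 51.9 kcal/mol. That lies inside the span of the card's middle eight tenths. By 2.3 kcal/mol the estimate is too low: a miss about as large as the card's mean error, 2.6 kcal/mol. At the saddle point, C1-C4: between 1.61 Å and 1.77 Å in eight of ten of the card's reactions, 1.65 Å by the card's estimate, 1.58 Å in the calculation; C6-O2: between 2.32 Å and 2.46 Å in eight of ten of the card's reactions, 2.41 Å by the card's estimate, 2.42 Å in the calculation.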